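`COc1ccc([N+:5]([BH3-:9])=[CH2:4])cc1>>COc1ccc([N:5]([BH2:9])[CH3:4])cc1`

`Fc1cccc([N+:5]([BH3-:9])=[CH2:4])c1>>Fc1cccc([N:5]([BH2:9])[CH3:4])c1`

Each of the two reactions drawn here, read from left to right, is a hydride shift from boron to carbon in the Lewis adduct of a borane and an imine.

The single change between the two structures is the substituent on the aromatic ring that N5 carries. The 4-methoxyphenyl member has a methoxy group on the ring carbon opposite the carbon bonded to N5. The 3-fluorophenyl member has a fluorine atom on a ring carbon with one ring carbon between it and the carbon bonded to N5. Neither group stands on an atom that gains or loses a bond, nor next to one: each lies further off, out on the ring. Everything else is alike in the two reactants. N5 bears a positive formal charge and is joined to the ring, to the methylene carbon C4 by a double bond, and to B9 by a single bond. B9 bears a negative formal charge and holds three hydrogens, one of them H9. In both reactions H9-C4 forms, B9-H9 breaks, and C4-N5 drops to a single bond. Each product is a neutral molecule in which N5 carries the same aromatic ring as in its reactant, a methyl group built on C4, and B9 with its two remaining hydrogens.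

The numbers compared are barriers at B3LYP-D3(BJ)/def2-SVP in the gas phase; the two barriers have the same kind of zero: the reactant at its lowest located minimum; both kinds of energy are computed on one set of geometries, optimised at B3LYP-D3(BJ)/def2-SVP, with the harmonic frequencies from there; at 1.0 kcal/mol or less a gap counts as too close to call; a free energy here means 298.15 K and an ideal gas at 1 atm for every molecule.

In electronic energy, the 4-methoxyphenyl member has a barrier of 28.0 kcal/mol and the 3-fluorophenyl member one of 26.2 kcal/mol; the gap is 1.8 kcal/mol, and the lower barrier is the 3-fluorophenyl member's.

In free energy the calculation gives 26.5 kcal/mol for the 4-methoxyphenyl member and 25.0 kcal/mol for the 3-fluorophenyl member; the 3-fluorophenyl member's is the lower by 1.5 kcal/mol.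

Between electronic energy and free energy the two barriers move by -1.5 kcal/mol (the 4-methoxyphenyl member) and -1.2 kcal/mol (the 3-fluorophenyl member); the gap between the two, counted as the 3-fluorophenyl member's barrier less the 4-methoxyphenyl member's, changes from -1.8 kcal/mol to -1.5 kcal/mol, by 0.3 kcal/mol.

For the 130 pairs counted in this class, which 95 reactions make up, the sizes of the moves have these medians: 0.8 kcal/mol for a barrier, 0.6 kcal/mol for a gap; for eight of ten gaps the move is 1.3 kcal/mol or less; where the gap is called in electronic energy, in 83 pairs, the order holds in free energy in 74, turns in none and is too close to call in 9; the count takes in this pair too.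

When a further pair of the class is taken up, what the gap is in electronic energy serves as the estimate in free energy, and eight of ten stay within 1.3 kcal/mol of that; against a gap's 0.6 kcal/mol, a barrier's own median move is 0.8 kcal/mol: more, but not twice as much; the 1.3 kcal/mol comes from the spread of the gaps' moves and says nothing of the error of the harmonic treatment.

The gap of this pair moves by 0.3 kcal/mol, which lies within the 1.3 kcal/mol that covers eight cases of ten; the 3-fluorophenyl member has the lower barrier in electronic energy and in free energy alike: the order holds.

How often such an estimate holds was counted on some computed cases of the class; for further cases it may hold less often.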